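`CC[N:5]=[N+:2]=[N-:8].COC(=O)CC[C:4]#[CH:6]>>CC[n:5]1[n:2][n:8][c:4](CCC(=O)OC)[cH:6]1`

`CC[N:5]=[N+:2]=[N-:8].COC(=O)OC[C:4]#[CH:6]>>CC[n:5]1[n:2][n:8][c:4](COC(=O)OC)[cH:6]1`

The pair shown is made of two reactions of a single class: from left to right as drawn, a 1,3-dipolar cycloaddition of an azide to an alkyne each time.

A single atom separates the two reactions: the methylene next to the ester carbonyl of the (methoxycarbonyl)methyl member is an oxygen in the methoxycarbonyloxy member, and the ester of the one is the carbonate of the other. On the left-hand side of each member stand ethyl azide, with the ethyl group on N5 and the nitrogen chain running through N2 to N8, and a terminal alkyne, with its triple bond between C4 and C6 and the side chain on C4. On the right-hand side stands one molecule, a triazole. Its ring has five atoms, three nitrogens and two carbons. Two bonds are new on the right-hand side, N5-C6 and N8-C4, and they close that ring. No bond is gone altogether; C6-C4, triple on the left-hand side, is a ring bond on the right-hand side. The (methoxycarbonyl)methyl group of the one member and the methoxycarbonyloxy group of the other hang on the same methylene, and that methylene is bonded to C4 on both sides. The changed group therefore sits one carbon away from C4, in alkyne and triazole alike.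

The four reaction energies are electronic energies, computed for the gas phase; reactants and products keep the structures optimised at B3LYP-D3(BJ)/def2-SVP, at whichever level their energy is computed; both reaction energies are defined alike: the difference between the separate, relaxed molecules of the two sides, with the left-hand side subtracted; reaction energies are ranked with their signs, the more negative being the lower, and not ranked at 1.0 kcal/mol or less apart.

At B3LYP-D3(BJ)/def2-SVP the reaction energy of the (methoxycarbonyl)methyl member is -77.2 kcal/mol and that of the methoxycarbonyloxy member -79.8 kcal/mol; the two differ by 2.6 kcal/mol, with the methoxycarbonyloxy member the lower.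

At ωB97M-V/def2-TZVP the (methoxycarbonyl)methyl member shows a reaction energy of -76.9 kcal/mol, the methoxycarbonyloxy member one of -79.7 kcal/mol, so that the methoxycarbonyloxy member lies 2.8 kcal/mol lower.

The methoxycarbonyloxy member's reaction energy less the (methoxycarbonyl)methyl member's equals the energy of an exchange on paper, in which the methoxycarbonyloxy member's reaction runs forwards and the (methoxycarbonyl)methyl member's backwards.

The shifts from B3LYP-D3(BJ)/def2-SVP to ωB97M-V/def2-TZVP are +0.3 kcal/mol (the (methoxycarbonyl)methyl member) and +0.1 kcal/mol (the methoxycarbonyloxy member); the difference was -2.6 kcal/mol and becomes -2.8 kcal/mol: a change of 0.2 kcal/mol.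

In this class, where 420 pairs of 327 reactions are counted, a reaction energy shifts by 0.6 kcal/mol in the median, a difference by 0.4 kcal/mol (sizes only); eight in ten differences change by 0.8 kcal/mol at most; for the 264 pairs that can be ranked at B3LYP-D3(BJ)/def2-SVP, the ranking at ωB97M-V/def2-TZVP is the same in 237, reversed in none and too close to call in 27; this pair was itself counted.

For one more pair from the class, the difference at B3LYP-D3(BJ)/def2-SVP is kept as the estimate at ωB97M-V/def2-TZVP, with 0.8 kcal/mol either way covering eight cases out of ten; the ranking is kept in 237 of 264 ranked pairs; the 0.4 kcal/mol of a difference compares with 0.6 kcal/mol for a reaction energy on its own: larger, though not double; whether either level is right in itself, these counts do not say.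

For this pair the rule is off by 0.2 kcal/mol, a miss within the 0.8 kcal/mol that covers eight pairs in ten; at B3LYP-D3(BJ)/def2-SVP as at ωB97M-V/def2-TZVP, the lower reaction energy belongs to the methoxycarbonyloxy member.

How often such an estimate holds was counted on some computed cases of the class; for further cases it may hold less often.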